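The forecaster could see the drawn structures and the bonds that change. It could see no calculated number. The step as drawn is `c1c[c:4](ccc1)[CH:9]n1cc(C(=O)O)c(=O)c2c1c(c(c(F)c2)N1CCN(CC1)C)F.COC(=O)[CH:6]=[CH2:2]>>C1N(CCN(c2c(c3n([C@@H:9]([CH2:2][CH:6]C(=O)OC)[c:4]4ccccc4)cc(C(O)=O)c(=O)c3cc2F)F)C1)C`. The step is an addition of a carbon radical to an alkene bearing an acceptor group. C9 carries the phenyl ring through C4 and is bonded to the ring nitrogen. C2 is the terminal methylene carbon of the methyl acrylate, and C6 carries the ester group. In the product C9-C2 is the new bond and C2-C6 turns into a single bond. As drawn, the product has its radical centre at C6, beside the ester group.

The forecaster reasoned that the radical at C9 should spread into the phenyl ring and gain some help from the nitrogen lone pair. It thought this radical would be fairly nucleophilic but not very reactive. The forecaster argued that a polar match with the electron-poor acrylate should lower the barrier. Against that, it expected the addition to cost C9 much of its benzylic delocalisation. The forecaster judged the step moderately exothermic, because a well-stabilised radical would give way to an ester-stabilised one. It assumed that the free energy correction should be small but positive, since the two partners would be associated beforehand. The forecaster reasoned that a moderately exothermic addition by a stabilised radical should have an early to central transition state. It expected the forming C9-C2 bond to be fairly long there.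

The coordinates and energies rest on the neural network potential OrbMol v2. In what comes next, values are gas-phase free energy (298 K, 1 atm, low modes treated after Grimme), measured from the complex of both partners. The calculation gives this addition a 17.2 kcal/mol barrier. The blind guess of 12.0 kcal/mol for the barrier lay 5.2 kcal/mol too low. The balance of the step is a reaction energy of -5.1 kcal/mol, between the two end minima. The barrier is counted from one conformer and arrangement of the partners, and a lower one may exist.

Now the geometry, one picture at a time. On the reactant side the optimised structure shows C2-C6 measuring 1.33 Å in the path's first minimum and a C9-C4 distance of 1.41 Å at the reactant end. The product shows C9-C2 at 1.55 Å at the product end, a C2-C6 distance of 1.49 Å at the end of the path and a C9-C4 distance of 1.52 Å at the product end of the path. Between these two pictures stands the transition state, with a C2-C6 length of 1.36 Å at the saddle point and a C9-C4 distance of 1.46 Å at the saddle point. The same structure has C9-C2 at 2.19 Å at the saddle point. The guess of 2.25 Å for C9-C2 turned out 0.06 Å too long. The potential aims to copy ωB97M-V/def2-TZVPD.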